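Student: When someone quotes the barrier for this cycloaddition, which number do they mean?

Tutor: Look at the structures before any number. The diene is `N#C[c:5]1[cH:7][cH:8]o[cH:1]1`, a five-membered ring with one oxygen. Its ring carbons C1 and C8 both sit next to that oxygen, and C5, the neighbour of C1, bears the cyano group. The partner is `CC(=O)/[CH:4]=[CH:9]/Cl`, an alkene with an acetyl group on C4 and a chlorine on C9. In the product `CC(=O)[C@H:4]1[C@@H:1]2O[C@@H:8]([CH:7]=[C:5]2C#N)[C@@H:9]1Cl` the bond C1-C4 forms and the bond C8-C9 forms, and the ring oxygen ends up as a bridge between C1 and C8. C7-C5 rises to a double bond, while C9-C4 drops to a single bond. The reacting atoms form a ring of six atoms at the saddle point, which is endo and has the acetyl carbonyl group s-cis to the reacting double bond beside it.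

From the structures alone, a forecaster reasoned that the furan ring would give up part of its cyclic stabilisation on the way to the saddle point. It thought that the cyano group should weaken the ring as a donor and push the barrier up somewhat. The forecaster judged that the acetyl group would help the alkene as an acceptor, and it thought the chlorine would matter little for the barrier. The forecaster expected only a mildly negative reaction energy, since the product would keep just one ring double bond, mistakenly taken as isolated although it is conjugated with the cyano group.

Now an energy is needed, and with it a convention: what follows is electronic energy at ωB97M-V/def2-TZVP on geometries from B3LYP-D3(BJ)/def2-SVP in the gas phase wherever nothing else is named, with each barrier counted from the separated molecules. For the climb to the saddle point, the calculation gives a barrier in electronic energy above the separated molecules at ωB97M-V/def2-TZVP//B3LYP-D3(BJ)/def2-SVP in the gas phase that comes to 20.5 kcal/mol. The blind forecast of 23.0 kcal/mol for the barrier in electronic energy above the separated molecules at ωB97M-V/def2-TZVP//B3LYP-D3(BJ)/def2-SVP in the gas phase was 2.5 kcal/mol too high. The product side shows a reaction energy of -13.3 kcal/mol in electronic energy between the separate, relaxed molecules of the two sides at ωB97M-V/def2-TZVP//B3LYP-D3(BJ)/def2-SVP in the gas phase. On that quantity, the blind forecast of -12.0 kcal/mol for the reaction energy in electronic energy between the separate, relaxed molecules of the two sides at ωB97M-V/def2-TZVP//B3LYP-D3(BJ)/def2-SVP in the gas phase was 1.3 kcal/mol too high, which counts as a hit.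

The same saddle point carries other values once the level is changed. On the geometries optimised at B3LYP-D3(BJ)/def2-SVP, the saddle point's and those of the minima on both sides, the barrier in electronic energy above the separated molecules in the gas phase comes to 17.0 kcal/mol at B3LYP-D3(BJ)/def2-SVP, 21.0 kcal/mol at B3LYP-D3(BJ)/def2-TZVP, 21.0 kcal/mol at M06-2X/def2-TZVP, 23.6 kcal/mol at ωB97X-D/def2-TZVP and 20.5 kcal/mol at ωB97M-V/def2-TZVP. Against the geometry's own level, going from B3LYP-D3(BJ)/def2-SVP to B3LYP-D3(BJ)/def2-TZVP//B3LYP-D3(BJ)/def2-SVP, in electronic energy in the gas phase, raises the barrier, counted from the separated molecules, by 4.0 kcal/mol. Next, going from B3LYP-D3(BJ)/def2-SVP to M06-2X/def2-TZVP//B3LYP-D3(BJ)/def2-SVP, in electronic energy in the gas phase, raises the barrier, counted from the separated molecules, by 4.1 kcal/mol. Finally, going from B3LYP-D3(BJ)/def2-SVP to ωB97X-D/def2-TZVP//B3LYP-D3(BJ)/def2-SVP, in electronic energy in the gas phase, raises the barrier, counted from the separated molecules, by 6.7 kcal/mol.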